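Question: what happens, bond by bond, in `C[CH:4]=[CH2:2].C=[C:8]=[C:7](O)[CH2:3]O>>C=[C:8](/[C:7](O)=[CH:3]\O)[CH:4](C)[CH3:2]`, and how high is its barrier?

In propene, C4 carries a methyl group and is double-bonded to C2, a methylene end. In the other molecule, C3 carries a hydroxyl group, the hydrogen H3 and one further hydrogen. C7, next to it, carries the second hydroxyl group and is double-bonded to C8. C8 is also double-bonded to a methylene carbon, so this molecule has two cumulated double bonds. Comparing the two sides of the arrow, H3 moves from C3 to C2, and C4 becomes joined to C8. Two bonds form, C2-H3 and C4-C8, and one breaks, C3-H3. C7-C3 rises to a double bond. C7-C8 drops to a single bond, and C4-C2 drops to a single bond. The methylene carbon on C8 keeps its double bond, and C3 and C7 keep their hydroxyl groups. The reacting atoms C2, H3, C3, C7, C8 and C4 form a ring of six atoms in the transition state.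

The forecaster reasoned that this should be an ene reaction with propene as the enophile. The forecaster reasoned that the hydroxyl group on C3 would weaken C3-H3. It thought that attack at C8 would turn the cumulated system into an ordinary alkene and would ease the barrier. The forecaster argued that propene would work against this because it carries no electron-withdrawing group. From these pulls the forecaster inferred a figure for the barrier. It expected the breaking of C3-H3 to run ahead of the formation of C2-H3. The forecaster expected a clearly exothermic step and judged the transition state central. It pictured one concerted event through one saddle.

The path can now be followed from the reactant end. The energies along it need one convention: barriers are counted from the complex of the two partners; unless something else is named they are given in electronic energy, in the gas phase, at B3LYP-D3(BJ)/def2-SVP. For the bonds, the bond orders are of Wiberg's kind, in the IAO basis and the charges are IAO charges.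

How do the atoms stand near the opening of the stretch in which the bonds change? Three distances tell it: the two contacts of the hydrogen and the gap between the two carbons that will join. 1% into the stretch of the path in which the bonds change, the electronic energy at B3LYP-D3(BJ)/def2-SVP in the gas phase stands at 17.3 kcal/mol above the complex of the two partners; C2-H3 is 2.10 Å long (bond order 0.04), C4-C8 is 2.48 Å long (0.07), C3-H3 is 1.11 Å long (0.89).

Where, then, is the top of the climb? The transition state lies at 47% of the stretch of the path in which the bonds change. As for the position, the blind forecast that the transition state would be central does not hold: judged by how far the bond changes have come, the transition state is early.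

How high is that top? The calculation gives a barrier of 31.7 kcal/mol in electronic energy above the complex of the two partners at B3LYP-D3(BJ)/def2-SVP in the gas phase. Beside it stands a barrier of 37.4 kcal/mol in electronic energy above the complex of the two partners at ωB97M-V/def2-TZVP//B3LYP-D3(BJ)/def2-SVP in the gas phase. On the height of the climb: the blind forecast of 28.0 kcal/mol for the barrier in electronic energy above the complex of the two partners at B3LYP-D3(BJ)/def2-SVP in the gas phase was 3.7 kcal/mol too low.

Just past the saddle, the same three bonds are the ones to read again. 49% into the stretch of the path in which the bonds change, the electronic energy at B3LYP-D3(BJ)/def2-SVP in the gas phase stands at 31.6 kcal/mol above the complex of the two partners; C2-H3 is 1.55 Å long (bond order 0.35), C4-C8 is 2.05 Å long (0.48), C3-H3 is 1.28 Å long (0.57). At 49% of that stretch the path is not yet at its end: the energy there lies 66.0 kcal/mol above the minimum at the product end of the path. The step has a reaction energy of -34.4 kcal/mol in electronic energy between the minima at the two ends of the path at B3LYP-D3(BJ)/def2-SVP in the gas phase.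

Do the bonds change together or one after the other? For the new carbon-carbon link, C4-C8 reaches half of its change at 50% of the stretch of the path in which the bonds change. On the side of the hydrogen, C3-H3 reaches half of its change at 53% of that stretch, and C2-H3 reaches half of its change at 54% of that stretch. Regarding the passage of the hydrogen, the blind forecast that C3-H3 would change before C2-H3 along the path stays open: the calculation does not settle it.

And how many stages does the path have? The forecast that the path would run in one stage holds: the path has a single stage.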